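`C[C:4]1=[CH:9][O:5][C@@H:1]1c1ccco1`

Both molecules are four-membered rings of C1, C4, C9 and O5, drawn as `C[C:4]1=[CH:9][O:5][C@@H:1]1c1ccco1` and `C[C:4]1=[CH:9][O:5][C@H:1]1C(C)(C)C`. In each, C4 carries a methyl group and is double-bonded to C9, which carries one hydrogen, and O5 links C9 to C1. The one change sits on C1: the 2-furyl member has a 2-furyl group there, and the tert-butyl member has a tert-butyl group. C1 is a reacting atom, and the varied group is bonded directly to it. O5-C1 breaks as the ring opens. O5-C9 rises to a double bond, C4-C1 rises to a double bond and C9-C4 drops to a single bond, which gives the unsaturated aldehydes `C/C(C=O)=C/c1ccco1` and `C/C(C=O)=C/C(C)(C)C`.

From these structures the forecaster reasoned that C1 would take on radical or cationic character as O5-C1 stretches. The forecaster expected a 2-furyl group to spread such character by conjugation. The forecaster assumed that a saturated tert-butyl group would offer only weak help of this kind. The forecaster concluded that the 2-furyl member would have the lower barrier, and it guessed a definite gap between the two barriers.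

Barriers are counted from the reactant at its lowest located minimum; unless something else is named they are given in electronic energy, in the gas phase, at ωB97M-V/def2-TZVP//B3LYP-D3(BJ)/def2-SVP. The blind forecast that the 2-furyl member would have the lower barrier holds: the barrier in electronic energy above the reactant at its lowest located minimum at ωB97M-V/def2-TZVP//B3LYP-D3(BJ)/def2-SVP in the gas phase for the 2-furyl member, 29.6 kcal/mol, is lower than that for the tert-butyl member, 33.2 kcal/mol. As for the size of the effect, the blind forecast of 4.0 kcal/mol for the gap by which the 2-furyl member would lie below the other, both barriers taken in electronic energy above the reactant at its lowest located minimum at ωB97M-V/def2-TZVP//B3LYP-D3(BJ)/def2-SVP in the gas phase, came out 0.4 kcal/mol too large, which counts as a hit. Across the pair, the barrier in electronic energy above the reactant at its lowest located minimum at ωB97M-V/def2-TZVP//B3LYP-D3(BJ)/def2-SVP in the gas phase of the 2-furyl member lies 3.6 kcal/mol below that of the tert-butyl member.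

Next come the two transition states. The bond orders are of Wiberg's kind, in the IAO basis and the charges are IAO charges, at B3LYP-D3(BJ)/def2-SVP. The group on C1 directs attention to the bond that breaks there, O5-C1, and to its oxygen end. The two members are about the same in the share of its change in bond order that O5-C1 has made and the charge on O5, all at the transition state. The transition state is central in both members. Attention then turns to C1, the carbon that bears the varied group. There, the charge on C1 at the transition state of the 2-furyl member, 0.05 e, is more negative than that at the transition state of the tert-butyl member, 0.11 e. Where the step ends is the next question. The reaction energy in electronic energy between the separate, relaxed molecules of the two sides at ωB97M-V/def2-TZVP//B3LYP-D3(BJ)/def2-SVP in the gas phase for the 2-furyl member, -27.1 kcal/mol, is lower than that for the tert-butyl member, -18.0 kcal/mol. Last, for the reader to set beside the barriers above, the barrier in electronic energy above the reactant at its lowest located minimum at B3LYP-D3(BJ)/def2-SVP in the gas phase for the 2-furyl member, 22.9 kcal/mol, is lower than that for the tert-butyl member, 29.6 kcal/mol.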